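`C[Si](C)(C)[C:9]1=[CH:1][CH2:7][C:5](=[O:3])[C@H:4]1C>>C[Si](C)(C)/[C:9](=[CH:4]/C)[CH:1]=[CH2:7].[C-:5]#[O+:3]`

`C[C@@H:4]1[C:5](=[O:3])[CH2:7][CH:1]=[C:9]1c1ccc(Cl)cc1>>C/[CH:4]=[C:9](/c1ccc(Cl)cc1)[CH:1]=[CH2:7].[C-:5]#[O+:3]`

Taken from left to right as drawn, the one reaction is a cheletropic loss of carbon monoxide from a cyclic ketone to a diene and so is the other.

The trimethylsilyl member and the 4-chlorophenyl member have the same frame: on the left-hand side of each stands one molecule, a five-membered cyclic ketone with one double bond in the ring, and on the right-hand side stand two molecules, an open-chain diene and carbon monoxide. In the ring, C5 carries the oxygen O3 and is bonded to C4 and C7, and C9 is joined to C1 by the double bond. Two bonds are gone on the right-hand side: C4-C5 and C7-C5 break, and C5 and O3 alone make up the carbon monoxide. No two atoms apart on the left-hand side are joined on the right-hand side. C4-C9 and C1-C7 are single bonds on the left-hand side and double bonds on the right-hand side, C9-C1 is double on the left-hand side and single on the right-hand side, and C5-O3 is double on the left-hand side and triple on the right-hand side. The one group that differs stands on C9: trimethylsilyl, attached through silicon, in the trimethylsilyl member, and 4-chlorophenyl, attached through a ring carbon, in the 4-chlorophenyl member. On each side it sits directly on C9, an atom whose bonds change, and C9 is the atom shared by C4-C9 and C9-C1.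

Two reaction energies within 1.0 kcal/mol of each other are too close to call; otherwise the more negative one is named as the lower; reactants and products keep their gas-phase structures, and the solvent model is applied to these in a single-point calculation; a reaction energy is, for both members, the difference between the separate, relaxed molecules of the two sides, left-hand side subtracted from right-hand side; the four reaction energies are electronic energies, computed at B3LYP-D3(BJ)/def2-SVP.

The trimethylsilyl member has a reaction energy of 32.7 kcal/mol in the gas phase, the 4-chlorophenyl member one of 31.6 kcal/mol; the 4-chlorophenyl member's reaction energy is the lower of the two, by 1.1 kcal/mol.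

In a conductor-like polarizable continuum model of acetonitrile, 35.0 kcal/mol is computed as the reaction energy of the trimethylsilyl member, 34.1 kcal/mol as that of the 4-chlorophenyl member: a difference of 0.9 kcal/mol, too close to call.

On paper, the 4-chlorophenyl member's reaction forwards and the trimethylsilyl member's backwards add up to an exchange, whose energy is the 4-chlorophenyl member's reaction energy less the trimethylsilyl member's.

As the medium changes, the trimethylsilyl member's reaction energy shifts by +2.3 kcal/mol, the 4-chlorophenyl member's by +2.5 kcal/mol; with its sign, the difference is -1.1 kcal/mol before and -0.9 kcal/mol after the change, 0.2 kcal/mol apart.

In this class, where 320 pairs of 264 reactions are counted, a pair's difference changes by a median of 0.4 kcal/mol, against 2.3 kcal/mol for a reaction energy alone, both as sizes; in eight pairs out of ten the change is 0.9 kcal/mol or less; a lower member can be named in the gas phase in 192 pairs: in the conductor-like model of acetonitrile the same member is lower in 175, the other in none, and the call is too close in 17; this pair is part of that count.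

If the pair is a new one of this class, take the difference in the conductor-like model of acetonitrile to be its value in the gas phase: within 0.9 kcal/mol of that value eight times out of ten; the lower member stays the lower in 175 of 192 pairs that can be ranked; one reaction energy alone shifts by 2.3 kcal/mol in the median, at least double the 0.4 kcal/mol of a difference; whether the continuum model is right in itself, these counts do not say.

This pair's own difference changes by 0.2 kcal/mol between the two settings, within the rule's 0.9 kcal/mol; and a ranking is possible in the gas phase (the 4-chlorophenyl member lower) but not in the conductor-like model of acetonitrile.

How often such an estimate holds was counted on some computed cases of the class; for further cases it may hold less often.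

The gas-phase reaction energies are better taken from ωB97M-V/def2-TZVP, which on the same geometries gives +27.6 kcal/mol for the trimethylsilyl member and +26.6 kcal/mol for the 4-chlorophenyl member.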